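`CCC(=O)[C:9]1=[CH:8][O:4][C:5]1(C)C>>CCC(=O)[C:9]([CH:8]=[O:4])=[C:5](C)C`

`C[C:5]1(C)[O:4][CH:8]=[C:9]1C(F)F>>C[C:5](C)=[C:9](C(F)F)[CH:8]=[O:4]`

Each of the two reactions drawn here, read from left to right, is a four-electron ring opening of a 2H-oxete.

Shared by the propanoyl member and the difluoromethyl member: a four-membered ring of O4, C5, C9 and C8, with a double bond C8-C9, O4 linking C8 to C5, and two methyl groups on C5. C8 carries one hydrogen. O4-C5 breaks, and no new bond forms between atoms that were apart, so the ring opens to a chain. O4-C8 rises to a double bond, C9-C5 rises to a double bond, and C8-C9 drops to a single bond. The one group that is changed sits on C9: a propanoyl group in the propanoyl member, joined through its carbonyl carbon, and a difluoromethyl group in the difluoromethyl member, a carbon with one hydrogen and two fluorines. C9 is a reacting atom itself, a ring atom bonded to both C5 and C8, and it lies next to C5, one end of the breaking bond. Each product is an open-chain aldehyde: C8 with O4 is the aldehyde group on C9, and C9 is doubly bonded to C5, which keeps its two methyl groups. The propanoyl member's product also keeps the ketone carbonyl of its propanoyl group.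

For either member a barrier is the height above the reactant at its lowest located minimum; the numbers compared are barriers at B3LYP-D3(BJ)/def2-SVP in the gas phase; one set of geometries, from B3LYP-D3(BJ)/def2-SVP, serves both kinds of energy, and the harmonic frequencies come from there too; two barriers that lie 1.0 kcal/mol or less apart count as too close to call; a zero-point-corrected energy holds the electronic energy and the zero-point energy of the harmonic vibrations. The barriers in electronic energy are 19.7 kcal/mol for the propanoyl member and 22.8 kcal/mol for the difluoromethyl member: the two lie 3.1 kcal/mol apart, and the propanoyl member has the lower barrier. In the zero-point-corrected energy the calculation gives 17.9 kcal/mol for the propanoyl member and 20.9 kcal/mol for the difluoromethyl member; the propanoyl member's is the lower by 3.0 kcal/mol. The propanoyl member's barrier moves by -1.8 kcal/mol from electronic energy to the zero-point-corrected energy, the difluoromethyl member's by -1.9 kcal/mol: the gap (the difluoromethyl member's barrier less the propanoyl member's) goes from +3.1 kcal/mol to +3.0 kcal/mol and so moves by 0.1 kcal/mol. For the 368 pairs counted in this class, which 264 reactions make up, a gap moves by 0.1 kcal/mol in the median where a barrier moves by 1.8 kcal/mol (sizes alone), and by 0.3 kcal/mol or less in eight pairs of ten; where the gap is called in electronic energy, in 296 pairs, the order holds in the zero-point-corrected energy in 291, turns in none and is too close to call in 5; the count takes in this pair too. Should a further pair of this class come up, the gap in electronic energy carries over to the zero-point-corrected energy as it is, within 0.3 kcal/mol in eight cases of ten; the barriers themselves move at least twice as far: 1.8 kcal/mol in the median against 0.1 kcal/mol; these numbers leave aside how near the harmonic treatment comes to the truth. With 0.1 kcal/mol, the move of this pair's gap lies within the allowance of 0.3 kcal/mol; the order of the two holds, with the propanoyl member the lower in electronic energy as in the zero-point-corrected energy.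

How often such an estimate holds was counted on some computed cases of the class; for further cases it may hold less often.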